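Start with what hangs on the reacting atoms in `CC(=O)[CH:6]=[N+:5]=[N-:8].CCC(=O)[C:7](C)=[CH2:9]>>CCC(=O)[C@:7]1(C)[N:8]=[N:5][C@@H:6](C(C)=O)[CH2:9]1`. C6 of the diazo compound carries one hydrogen and an acetyl group, and it is bonded to N5, which is bonded to the end nitrogen N8. In the other molecule, C7 carries a methyl group and a propanoyl group, while C9 is a plain methylene end.

As drawn, from left to right, this step is a 1,3-dipolar cycloaddition of a diazo compound to an alkene.

In the drawing, C6-C9 forms and N8-C7 forms. C6-N5 drops to a single bond and C9-C7 drops to a single bond. That closes a ring of five atoms, C6, C9, C7, N8 and N5, with a double bond between the two nitrogens.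

From the structures the forecaster expected C6 to act as the nucleophilic end and attack C9. It reasoned that the acetyl group would make C6 less nucleophilic and that the ketone next to C7 would activate the alkene, so that the two effects should partly cancel. The forecaster judged that the methyl group on C7 and the making of a fully substituted carbon would add cost. It also expected the loss of conjugation in both molecules to add cost. The forecaster concluded that the barrier should stand somewhat above that of a plain diazoalkane with a plain alkene.

For the overall energy, the forecaster reasoned that trading the alkene pi bond and the dipole for two new bonds would release energy. It expected part of that gain to be lost with the conjugation and the quaternary centre, and it still expected a step that runs clearly downhill.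

Now for figures: unless something else is named, barriers are counted from the separated molecules and given in electronic energy, in the gas phase, at ωB97M-V/def2-TZVP//B3LYP-D3(BJ)/def2-SVP. The calculation gives the step a barrier of 15.8 kcal/mol at ωB97M-V/def2-TZVP//B3LYP-D3(BJ)/def2-SVP in the gas phase, in electronic energy, above the separated molecules.

The blind forecast of 16.0 kcal/mol for the barrier in electronic energy above the separated molecules at ωB97M-V/def2-TZVP//B3LYP-D3(BJ)/def2-SVP in the gas phase came out 0.2 kcal/mol too high, which counts as a hit.

Next comes the choice of method. With the saddle point and the minima on both sides kept as optimised at B3LYP-D3(BJ)/def2-SVP, the barrier in electronic energy above the separated molecules in the gas phase comes to 11.4 kcal/mol at B3LYP-D3(BJ)/def2-SVP, 14.7 kcal/mol at B3LYP-D3(BJ)/def2-TZVP, 13.6 kcal/mol at M06-2X/6-31G(d), 10.3 kcal/mol at PBE0-D3(BJ)/def2-SVP and 15.8 kcal/mol at ωB97M-V/def2-TZVP. Measured against the method that made the geometries, from B3LYP-D3(BJ)/def2-SVP to B3LYP-D3(BJ)/def2-TZVP//B3LYP-D3(BJ)/def2-SVP the barrier, counted from the separated molecules, rises by 3.3 kcal/mol; both barriers are in electronic energy in the gas phase. Likewise, from B3LYP-D3(BJ)/def2-SVP to M06-2X/6-31G(d)//B3LYP-D3(BJ)/def2-SVP the barrier, counted from the separated molecules, rises by 2.2 kcal/mol; both barriers are in electronic energy in the gas phase. In the other direction, from B3LYP-D3(BJ)/def2-SVP to PBE0-D3(BJ)/def2-SVP//B3LYP-D3(BJ)/def2-SVP the barrier, counted from the separated molecules, falls by 1.1 kcal/mol; both barriers are in electronic energy in the gas phase.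

The step ends in the ring compound `CCC(=O)[C@@]1(C)C[C@H](C(C)=O)N=N1`.

The step has a -30.5 kcal/mol reaction energy at ωB97M-V/def2-TZVP//B3LYP-D3(BJ)/def2-SVP in the gas phase, in electronic energy, between the separate, relaxed molecules of the two sides.

The blind forecast of -30.0 kcal/mol for the reaction energy in electronic energy between the separate, relaxed molecules of the two sides at ωB97M-V/def2-TZVP//B3LYP-D3(BJ)/def2-SVP in the gas phase came out 0.5 kcal/mol too high, which counts as a hit.

The path has a -23.5 kcal/mol reaction energy at ωB97M-V/def2-TZVP//B3LYP-D3(BJ)/def2-SVP in the gas phase, in electronic energy, between the minima at the two ends of the path.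

The same path shows a -16.1 kcal/mol reaction energy at B3LYP-D3(BJ)/def2-SVP in the gas phase, in electronic energy, between the minima at the two ends of the path.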